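In `Clc1ccc([CH:5]=[N+:7]=[N-:1])cc1.N#C[C:2]#[C:4]C#N>>N#C[C:2]1=[C:4](C#N)[N:1]=[N:7][C@@H:5]1c1ccc(Cl)cc1` the bonds to be made are C5-C2 and N1-C4, and the bonds that give up order as drawn are C5-N7 and C2-C4. The step drawn here, read from left to right, is a 1,3-dipolar cycloaddition of a diazo compound to an alkyne.

What are the two molecules? The one on the left, `[N-:1]=[N+:7]=[CH:5]c1ccc(Cl)cc1`, is the diazo compound. Its chain runs from C5 through N7 to N1, with C5 doubly bonded to N7 and N7 doubly bonded to N1. N7 carries the formal positive charge and N1 the formal negative charge. C5 bears one hydrogen and a phenyl ring with a chlorine para to C5. The one on the right, `N#C[C:2]#[C:4]C#N`, is the alkyne: C2 and C4 are joined by a triple bond, and each of them bears one cyano group.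

Which atoms meet? The carbon end of the chain, C5, takes C2 as its partner: C5-C2 forms. The nitrogen end of the chain, N1, takes C4: N1-C4 forms. These are the two new bonds, and as drawn no bond breaks outright.

What becomes of the bonds already there? C5-N7 drops to a single bond. C2-C4 drops to a double bond. N1 and N7 are drawn doubly bonded on both sides of the arrow.

What is new in the product, `N#C[C:4]1=[C:2](C#N)[C@@H:5](c2ccc(Cl)cc2)[N:7]=[N:1]1`? A five-membered ring of C5, C2, C4, N1 and N7, with no formal charge left on N7 or N1. C5 now holds four single bonds, to its hydrogen, the chlorophenyl ring, N7 and C2, and it is a stereocentre, drawn with one configuration. C2 and C4 keep their cyano groups.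

Both barriers are electronic energies in the gas phase, counted from the separated molecules, on geometries from B3LYP-D3(BJ)/def2-SVP. -8.1 kcal/mol: by so much this step's barrier moves from B3LYP/def2-SVP, 13.5 kcal/mol, to B3LYP-D3(BJ)/def2-SVP, 5.4 kcal/mol. The class's own record, 226 steps computed alike: a median move of -7.9 kcal/mol, eight of ten from -9.7 kcal/mol to -6.2 kcal/mol: this step lies inside that span. Add the class's median to a barrier at B3LYP/def2-SVP: in eight of ten or more of these steps the sum lay within 1.8 kcal/mol of the barrier at B3LYP-D3(BJ)/def2-SVP; on a next step of the class allow for as much. For this step the sum is 5.6 kcal/mol and the barrier at B3LYP-D3(BJ)/def2-SVP 5.4 kcal/mol: 0.2 kcal/mol apart, within the allowance.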